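`Fc1ccc([N:7]=[N+:8]=[N-:6])cc1.CCO[C:3]#[CH:5]`

The ring of atoms in which the bonds change has five members, N7, N8, N6, C5 and C3, and they stand in this reaction as drawn: `Fc1ccc([N:7]=[N+:8]=[N-:6])cc1.CCO[C:3]#[CH:5]>>CCO[c:3]1[n:7](-c2ccc(F)cc2)[n:8][n:6][cH:5]1`. As drawn, from left to right, this step is a 1,3-dipolar cycloaddition of an azide to an alkyne.

On the left stand two separate molecules. The azide `[N-:6]=[N+:8]=[N:7]c1ccc(F)cc1` is para-fluorophenyl azide, a benzene ring that carries a fluorine atom and, opposite it, a chain of three nitrogen atoms. In that chain N7 is the atom attached to the benzene ring, N8 is the central atom with the formal positive charge, and N6 is the terminal atom with the formal negative charge. The alkyne `[CH:5]#[C:3]OCC` is ethoxyacetylene: its triple bond is C3-C5, C3 bears an ethoxy group through the oxygen atom, and C5 bears a hydrogen atom. On the right stands one molecule, `CCOc1cnnn1-c1ccc(F)cc1`, a triazole whose ring consists of the five labelled atoms and which carries no formal charges.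

Two bonds are new on the product side: N7-C3 forms, and N6-C5 forms. As drawn, no bond between the labelled atoms is gone. C3-C5, a triple bond in the alkyne, is a ring bond of the triazole, and N7-N8 and N8-N6, bonds of the azide chain, are ring bonds there as well. In the triazole, the fluorophenyl group on N7 and the ethoxy group on C3 stand on neighbouring ring atoms, and the hydrogen atom on C5 stands next to N6.

The geometries, the harmonic frequencies and the energies all come from one level, B3LYP-D3(BJ)/def2-SVP in the gas phase; throughout this class two molecules become one; the two reaction energies told here are taken between the separate, relaxed molecules of the two sides, as the product side's energy less the reactant side's; each species counts as an ideal gas at 1 atm, 298.15 K. A correction of +18.2 kcal/mol leads from this step's reaction energy of -77.1 kcal/mol in electronic energy to -58.9 kcal/mol in free energy. By itself the entropy term is +14.6 kcal/mol: of two molecules' translation and rotation only one molecule's is left in the product; zero-point energy and thermal enthalpy make up the other +3.6 kcal/mol of the correction. Whatever the class, over 22,021 computed steps in which two molecules become one, the largest with 28 non-hydrogen atoms, the correction has a median of +18.1 kcal/mol, and four in five lie between +16.1 kcal/mol and +19.7 kcal/mol; a step of an unknown class can go by this: add 18.1 kcal/mol to its electronic reaction energy, give or take 2.0 kcal/mol. The margin is too narrow for some kinds of joining, though, whose correction is only about 15 kcal/mol. The 427 steps counted for this class have their median correction at +18.3 kcal/mol, and four in five of the corrections lie between +16.9 kcal/mol and +19.8 kcal/mol; the step told here stands inside that range. On a further step of the class the estimate of the reaction energy in free energy is its electronic reaction energy plus 18.3 kcal/mol, give or take 1.5 kcal/mol, that range's farthest reach from its median; both margins are on the correction between the two kinds of energy, neither on the level's own error. For this step the count of molecules alone leads to -59.0 kcal/mol, the calculation to -58.9 kcal/mol: a gap of 0.1 kcal/mol, inside the count's margin of 2.0 kcal/mol. With the class's median instead, -77.1 kcal/mol plus 18.3 kcal/mol makes -58.8 kcal/mol, 0.1 kcal/mol away from the computed -58.9 kcal/mol, inside the class's margin of 1.5 kcal/mol; the two estimates are equally close.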